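In the reaction `CC#CCn1c(N2CCN(C(=O)c3nccn[c:2]3[Cl:8])CC2)nc2c1c(=O)n(Cc1ccc(F)c(F)c1)c(=O)n2C.Fc1cc[c:6]([O-:7])cc1>>CC#CCn1c(N2CCN(C(=O)c3nccn[c:2]3[O:7][c:6]3ccc(F)cc3)CC2)nc2c1c(=O)n(Cc1ccc(F)c(F)c1)c(=O)n2C.[Cl-:8]`, C2 carries Cl8 and belongs to a six-membered ring with two nitrogen atoms. One ring neighbour of C2 is a nitrogen atom; the other is a ring carbon that bears the carbonyl group of an amide, whose nitrogen belongs to a piperazine ring. In the 4-fluorophenoxide, O7 carries the formal negative charge and is bonded to C6 of a benzene ring, with fluorine para to O7. As drawn, the step is an attack of an anionic nucleophile on a halogen-bearing aromatic carbon. One bond forms and one breaks: C2-O7 forms and C2-Cl8 breaks, with Cl8 leaving as chloride. What lengths do these two bonds have at the saddle point, and what bond orders go with those lengths? Which partner gives up electrons, and what is the barrier?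

The two outer pictures give C2-Cl8 of length 1.74 Å at the reactant end and a C2-O7 distance of 1.35 Å in the path's last minimum. Between these pictures stand C2-O7 at 1.75 Å and C2-Cl8 at 1.80 Å at the transition state. Here Wiberg bond orders and charges were taken from GFN2-xTB. The computed structure has a bond order of 0.51 for C2-O7 in the transition structure and a bond order of 0.89 for C2-Cl8, alongside a bond order of 1.15 for C6-O7. The charges answer the question of the electrons: the 4-fluorophenoxide has given up charge at the saddle point, and the substrate has taken up charge at the transition state.

Now the energies. The origin of both geometries and energies is a neural network potential named OrbMol v2. For this step, gas-phase electronic energy is meant, counted from the complex of both partners, where nothing else is named. The computation shows a barrier of 18.1 kcal/mol. Where do the products lie? The step closes with a reaction energy of -3.6 kcal/mol between the minima at either end, with the products together as one complex. The barrier is that of one starting conformer. The potential imitates ωB97M-V with def2-TZVPD. The energy of the saddle point was lowered by three tenths of a kcal/mol, to match DFT on related steps.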